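`CC(=O)[N-:5]/[N+:3](C)=[N:6]/C(F)F.CO[C:1]#[CH:7]>>CO[C:1]1=[CH:7][N:5](C(C)=O)[N:3](C)[N:6]1C(F)F`

`CC(=O)[N-:5]/[N+:3](C)=[N:6]/C(F)F.Cl[C:1]#[CH:7]>>CC(=O)[N:5]1[N:3](C)[N:6](C(F)F)[C:1](Cl)=[CH:7]1`

As drawn, from left to right, either reaction is a 1,3-dipolar cycloaddition of an azimine to an alkyne.

The methoxy member and the chloro member start from one and the same azimine, a chain of three nitrogens. N5 carries an acetyl group and the negative charge, N3 in the middle carries a methyl group and the positive charge, and N6, double-bonded to N3, carries a difluoromethyl group. The partner in each case is a terminal alkyne: C7 bears a hydrogen and C1 bears the group that differs. In both members N6-C1 forms and N5-C7 forms. The drawing shows no bond broken. N6-N3 drops to a single bond, and C1-C7 drops to a double bond. The one change is the group on C1: a methoxy group, attached through its oxygen, in the methoxy member, and a chlorine atom in the chloro member. This group stands directly on C1, an atom that gains a bond. Each product is a neutral five-membered ring of N5, N3, N6, C1 and C7, with three nitrogens in a row and the ring double bond between C1 and C7. The acetyl, methyl and difluoromethyl groups stay on their nitrogens, and C1 keeps its methoxy group or chlorine.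

A barrier means, for both members, the height above the separated molecules; electronic energy and the level B3LYP-D3(BJ)/def2-SVP apply to every barrier here; a gap is called only where it is larger than 1.0 kcal/mol; the geometries come from the gas phase for both media.

In the gas phase, the methoxy member has a barrier of 6.4 kcal/mol and the chloro member one of 8.2 kcal/mol; the gap is 1.8 kcal/mol, and the lower barrier is the methoxy member's.

The barriers in a conductor-like polarizable continuum model of toluene are 8.1 kcal/mol for the methoxy member and 9.5 kcal/mol for the chloro member; the methoxy member's is the lower by 1.4 kcal/mol.

Between the gas phase and the conductor-like model of toluene the two barriers move by +1.7 kcal/mol (the methoxy member) and +1.3 kcal/mol (the chloro member); the gap between the two, counted as the chloro member's barrier less the methoxy member's, changes from +1.8 kcal/mol to +1.4 kcal/mol, by 0.4 kcal/mol.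

Among 532 counted pairs that 359 reactions of the class form, the same change of medium moves a barrier by 2.0 kcal/mol in the median and a pair's gap by 0.6 kcal/mol, sizes without sign; eight of ten gaps move by 1.2 kcal/mol or less; of the 355 pairs whose gap is called in the gas phase, the order in the conductor-like model of toluene is the same in 325, the reverse in 2 and too close to call in 28; this pair is among those counted.

Where a further pair of the class comes in, carry the gap over from the gas phase to the conductor-like model of toluene unchanged and allow 1.2 kcal/mol, which covers eight cases of ten; a single barrier is another matter: its median move, 2.0 kcal/mol, is at least twice the gap's, 0.6 kcal/mol; these numbers leave aside how near the continuum model comes to the truth.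

The gap of this pair moves by 0.4 kcal/mol, which lies within the 1.2 kcal/mol that covers eight cases of ten; and the order stands: the lower barrier is the methoxy member's in the gas phase and in the conductor-like model of toluene.

How often such an estimate holds was counted on some computed cases of the class; for further cases it may hold less often.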